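`CN1[CH2:5][C:2](OC(F)(F)F)=[C:7](C)[CH2:4]1`

The ring as drawn has five members, and its nitrogen carries a methyl group. C5 and C4 stand on either side of that nitrogen. C5 is joined to C2, which bears the trifluoromethoxy group; C4 is joined to C7, which bears a methyl group; C2 and C7 share the double bond. H5 is bonded to C5 and H4 to C4. The reaction as drawn is `CN1[CH2:5][C:2](OC(F)(F)F)=[C:7](C)[CH2:4]1>>Cn1[cH:5][c:2](OC(F)(F)F)[c:7](C)[cH:4]1.[H][H]`.

The step drawn here, read from left to right, is a loss of dihydrogen from a five-membered ring (a 1,4-elimination across the ring).

Which bonds change? H5-C5 and C4-H4 break, and H5-H4 forms. C5-C2 and C7-C4 gain double-bond character, while C2-C7 drops to a single bond.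

What might the climb cost? The forecaster reasoned that both carbon-hydrogen bonds would have to stretch. It reasoned that the two hydrogens would have to reach bonding distance before the ring gained anything from its new electron system. It expected the nitrogen lone pair and the methyl group on nitrogen to help slightly. The forecaster thought the trifluoromethoxy group would deplete the double bond and put the barrier a bit above that of the parent ring.

And the balance of the step? The forecaster reasoned that the gain from the new ring and the price of the lost double bond would nearly cancel. It expected the step to run downhill in electronic energy, with the trifluoromethoxy and methyl groups shifting the balance very little.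

How high is the saddle point? Unless something else is named, an energy here is an electronic energy at ωB97M-V/def2-TZVP on geometries from B3LYP-D3(BJ)/def2-SVP in the gas phase, and a barrier is counted from the reactant at its lowest located minimum. The step carries a 50.0 kcal/mol barrier in electronic energy above the reactant at its lowest located minimum at ωB97M-V/def2-TZVP//B3LYP-D3(BJ)/def2-SVP in the gas phase. The blind forecast of 45.0 kcal/mol for the barrier in electronic energy above the reactant at its lowest located minimum at ωB97M-V/def2-TZVP//B3LYP-D3(BJ)/def2-SVP in the gas phase was 5.0 kcal/mol too low.

What does each kind of energy do to that number? Zero-point energy is the vibrational energy that a molecule keeps even in its lowest state. Counting it gives a 45.4 kcal/mol barrier in electronic energy with zero-point energy above the reactant at its lowest located minimum at ωB97M-V/def2-TZVP//B3LYP-D3(BJ)/def2-SVP in the gas phase. Enthalpy comes next, with a 45.0 kcal/mol barrier in enthalpy above the reactant at its lowest located minimum at ωB97M-V/def2-TZVP//B3LYP-D3(BJ)/def2-SVP in the gas phase. Free energy then offers a 45.1 kcal/mol barrier in free energy (harmonic, 1 atm) above the reactant at its lowest located minimum at ωB97M-V/def2-TZVP//B3LYP-D3(BJ)/def2-SVP in the gas phase. Treating the low modes after Grimme yields a 45.4 kcal/mol barrier in free energy (low modes after Grimme, 1 atm) above the reactant at its lowest located minimum at ωB97M-V/def2-TZVP//B3LYP-D3(BJ)/def2-SVP in the gas phase. The other standard state carries a 45.1 kcal/mol barrier in free energy (harmonic, 1 M) above the reactant at its lowest located minimum at ωB97M-V/def2-TZVP//B3LYP-D3(BJ)/def2-SVP in the gas phase. With the low modes after Grimme, that standard state has a 45.4 kcal/mol barrier in free energy (low modes after Grimme, 1 M) above the reactant at its lowest located minimum at ωB97M-V/def2-TZVP//B3LYP-D3(BJ)/def2-SVP in the gas phase.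

Where does the step lead? The path closes with a 7.8 kcal/mol reaction energy in electronic energy between the minima at the two ends of the path at ωB97M-V/def2-TZVP//B3LYP-D3(BJ)/def2-SVP in the gas phase. The same pair of minima shows a 6.0 kcal/mol reaction energy in electronic energy between the minima at the two ends of the path at B3LYP-D3(BJ)/def2-SVP in the gas phase. The two sides have a 9.3 kcal/mol reaction energy in electronic energy between the separate, relaxed molecules of the two sides at ωB97M-V/def2-TZVP//B3LYP-D3(BJ)/def2-SVP in the gas phase. The blind forecast of -3.0 kcal/mol for the reaction energy in electronic energy between the separate, relaxed molecules of the two sides at ωB97M-V/def2-TZVP//B3LYP-D3(BJ)/def2-SVP in the gas phase was 12.3 kcal/mol too low.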